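How high is the barrier of the step `C[C:7](C)=[CH:9]N.C[CH2:8][CH:3]=O>>C[C:7](C)([CH:3]=O)[CH:9](N)[CH2:8]C` at each of four levels of theory?

In the drawn structures, C7 carries two methyl groups and is doubly bonded to C9, and C9 carries an amino group and one hydrogen. In the other molecule, C3 is the aldehyde carbon, with its oxygen and one hydrogen, and it is bonded to C8, a methylene carbon that carries a methyl group. In the product, C7 carries the two methyl groups and a formyl group, and C9 carries the amino group and an ethyl group whose methylene end is C8.

Reading the two sides against each other, two bonds must form and one must break: C8-C9 forms, C3-C7 forms and C8-C3 breaks, while C7-C9 drops to a single bond. At the saddle point, the reacting atoms C3, C7, C9 and C8 form a ring of four atoms.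

The saddle point and the minima on both sides were optimised at B3LYP-D3(BJ)/def2-SVP. Every other level here is a single point on those geometries. Two things are open. How high does this saddle point stand above the separated molecules at the level of the geometries? And by how much does that number differ at each of the other levels?

Unless something else is named, an energy here is an electronic energy at B3LYP-D3(BJ)/def2-SVP in the gas phase, and a barrier is counted from the separated molecules. The step carries a 49.6 kcal/mol barrier in electronic energy above the separated molecules at B3LYP-D3(BJ)/def2-SVP in the gas phase.

Take B3LYP/def2-SVP next, a level with the basis set of the geometries. Its single point yields a 58.2 kcal/mol barrier in electronic energy above the separated molecules at B3LYP/def2-SVP//B3LYP-D3(BJ)/def2-SVP in the gas phase. How large is the shift? Going from B3LYP-D3(BJ)/def2-SVP to B3LYP/def2-SVP//B3LYP-D3(BJ)/def2-SVP, in electronic energy in the gas phase, raises the barrier, counted from the separated molecules, by 8.6 kcal/mol.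

The remaining two levels share one basis set, which differs from that of the geometries. Consider M06-2X/def2-TZVP. Its single point yields a 54.4 kcal/mol barrier in electronic energy above the separated molecules at M06-2X/def2-TZVP//B3LYP-D3(BJ)/def2-SVP in the gas phase. Going from B3LYP-D3(BJ)/def2-SVP to M06-2X/def2-TZVP//B3LYP-D3(BJ)/def2-SVP, in electronic energy in the gas phase, raises the barrier, counted from the separated molecules, by 4.7 kcal/mol.

The remaining level is ωB97M-V/def2-TZVP. Its single point yields a 54.2 kcal/mol barrier in electronic energy above the separated molecules at ωB97M-V/def2-TZVP//B3LYP-D3(BJ)/def2-SVP in the gas phase. Going from B3LYP-D3(BJ)/def2-SVP to ωB97M-V/def2-TZVP//B3LYP-D3(BJ)/def2-SVP, in electronic energy in the gas phase, raises the barrier, counted from the separated molecules, by 4.6 kcal/mol.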